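`COC(=O)[c:2]1[n:9][n:5][cH:11][n:4][n:8]1.CC[C:7]#[CH:3]`

Two bonds have to be made, C2-C3 and C11-C7, and none has to be broken outright: `COC(=O)[c:2]1[n:9][n:5][cH:11][n:4][n:8]1.CC[C:7]#[CH:3]>>CC[C:7]1=[CH:3][C@:2]2(C(=O)OC)[N:9]=[N:5][C@H:11]1[N:4]=[N:8]2`. As drawn, from left to right, this step is a Diels-Alder reaction of an azine with an alkyne. The azine is a six-membered ring of four nitrogens and two carbons, with the nitrogens in two adjacent pairs, N9 with N5 and N4 with N8. Its two carbons face each other across the ring: C2 carries a methyl ester group and C11 a hydrogen. The alkyne is a terminal one with four carbons: C3 carries a hydrogen and C7 an ethyl group. The alkyne's hydrogen-bearing end, C3, joins the ester-bearing C2, and the ethyl-bearing C7 joins C11. C3-C7 drops from a triple to a double bond. In the ring, C2-N8, C2-N9, N4-C11 and N5-C11 drop to single bonds, and N8-N4 and N9-N5 rise to double bonds. The new bicyclic skeleton has C2 and C11 as bridgeheads, joined by three bridges of two atoms each. C2 now bears the ester, C3, N8 and N9; C11 bears its hydrogen, C7, N4 and N5. Geometries from B3LYP-D3(BJ)/def2-SVP; on them electronic energies in the gas phase, barriers from the separated molecules. From M06-2X/def2-TZVP to ωB97M-V/def2-TZVP this step's barrier goes from 14.1 kcal/mol to 13.6 kcal/mol: by -0.5 kcal/mol. The 182 steps of its class computed alike show -0.2 kcal/mol in the median for that change, eight of ten between -0.7 kcal/mol and +0.2 kcal/mol: this step lies inside that span. The class's median move, -0.2 kcal/mol, is slight, and the allowance is what counts; take the barrier at M06-2X/def2-TZVP of a next step computed alike and add the median of its class; the barrier at ωB97M-V/def2-TZVP should lie within 0.5 kcal/mol of that: for eight of ten or more of the counted steps the allowance was enough. For this step the sum of 14.1 kcal/mol and the median is 13.9 kcal/mol; the barrier at ωB97M-V/def2-TZVP is 13.6 kcal/mol, 0.3 kcal/mol away, within the allowance; without the median the distance is 0.5 kcal/mol. This step does not belong to the 182 steps counted.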